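`C[CH:3](C)[C:1](C)(C)[NH:6][CH3:9]`

The bonds to be made and broken, C3-H9, C1-C3 and C9-H9, are those of the reaction `C[CH:3](C)[C:1](C)(C)[NH:6][CH3:9]>>C[C-:1](C)[NH+:6]=[CH2:9].C[CH2:3]C`. The class of this step gathers steps that start from one molecule, drawn from two public data sets and recomputed at one level, in each of which, as here, a carbon-hydrogen bond forms, a carbon-carbon bond breaks, a carbon-hydrogen bond breaks and a carbon-nitrogen single bond becomes a double bond. For the class it counts which bonds change and which of them share an atom, nothing else in the molecule; no member has more than 10 non-hydrogen atoms.

The reactant is an open-chain secondary amine. Its nitrogen, N6, bears one hydrogen, the methyl carbon C9 and the carbon C1. C1 carries no hydrogen: its four bonds go to two methyl groups, to N6 and to C3. C3 is a methine carbon with two methyl groups of its own and one hydrogen. H9 is one of the three hydrogens of the methyl group at C9. One bond forms and two break. The C1-C3 bond breaks, and the single reactant parts into two product molecules. The C9-H9 bond breaks, and the new C3-H9 bond forms, which places H9 on the carbon that was joined to C1. One product is propane, with C3 as its central carbon, now bearing H9. In the other product, N6 has a formal positive charge and is drawn with a double bond to C9, now a methylene end, while C1 has a formal negative charge.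

The two barriers told here count from the minimum at the reactant end of the path; in this class one molecule passes through the saddle point; all at B3LYP-D3(BJ)/def2-SVP in the gas phase, the geometries and harmonic frequencies too. Zero-point energy is what a molecule's vibrations keep at absolute zero; a barrier takes in its change from starting point to saddle point. The electronic barrier of this step, 70.3 kcal/mol, becomes 64.6 kcal/mol with zero-point energy: the correction amounts to -5.7 kcal/mol. Four in five of 69 counted steps of the class show a correction from -6.5 kcal/mol to -4.4 kcal/mol, median -5.8 kcal/mol; this step's correction lies inside that range. On a further step of the class take 5.8 kcal/mol off the electronic barrier and keep a margin of 1.4 kcal/mol: that held in at least four of five counted steps. Tried on this step: 70.3 kcal/mol with 5.8 kcal/mol taken off comes to 64.5 kcal/mol; the calculation gives 64.6 kcal/mol: 0.1 kcal/mol off, inside the margin. B3LYP-D3(BJ)/def2-SVP puts this step's electronic barrier too low: on the same geometries ωB97M-V/def2-TZVP gives 79.8 kcal/mol.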